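The forecaster thought first of a ring closure along a four-atom chain. In `C/[N:2]=[C:1](\N)[CH:6]=[C:5](C)C` that chain runs from N2 through C1 and C6 to C5, and in `C[N:2]1[C:5](C)(C)[CH:6]=[C:1]1N` its two ends are joined, so a ring of four atoms closes. Read off the drawings, C5-N2 forms, C5-C6 drops to a single bond, C1-C6 rises to a double bond, and C1-N2 drops to a single bond. Nothing is cut loose along the way.

What would one need to know to guess the height of the climb? The forecaster reasoned that the open conjugated chain should be comfortable and that the small ring should be costly. It reasoned that the chain would have to twist and give up part of its conjugation before the new bond could pay anything back. A high barrier was therefore expected. The forecaster judged that the two methyl groups on C5 would on balance take a small amount off that height.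

What would one need to know to guess the look of the saddle point? The forecaster assumed that the closure would cost energy overall. It inferred that the transition state should therefore look like the ring, late on the path, and that the forming contact between C5 and N2 should already be fairly short.

Now the calculation. How close have the two ends come? The saddle point has C5-N2 at 2.06 Å at the transition state, and the closed ring shows C5-N2 at 1.53 Å at the product end of the path. How much bond is there at that distance? A convention comes in here: bond orders are Wiberg bond orders in the IAO basis and charges are IAO charges, at B3LYP-D3(BJ)/def2-SVP. The calculation gives a C5-N2 bond order of 0.48 at the transition state, and C5-N2 has made 50% of its change in bond order. What of the other three bonds of the ring? They show a C5-C6 bond order of 1.26, a C1-C6 bond order of 1.39 and a C1-N2 bond order of 1.35. Does charge move between the two ends? The calculation puts 0.08 e on C5 at the reactant end of the path and -0.37 e on N2. At the saddle point it puts 0.20 e on C5 at the transition state and -0.35 e on N2. Is there any stop on the way? Here the path has a single stage.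

How high is the climb, and counted from where? On that, energies are given in electronic energy at ωB97M-V/def2-TZVP//B3LYP-D3(BJ)/def2-SVP in the gas phase, unless something else is named, and a barrier is counted from the minimum at the reactant end of the path. The calculation gives a barrier of 45.8 kcal/mol in electronic energy above the minimum at the reactant end of the path at ωB97M-V/def2-TZVP//B3LYP-D3(BJ)/def2-SVP in the gas phase. For the whole closure it gives a reaction energy of 18.8 kcal/mol in electronic energy between the minima at the two ends of the path at ωB97M-V/def2-TZVP//B3LYP-D3(BJ)/def2-SVP in the gas phase.

Then the guesses, one at a time. On the distance between the closing ends, the blind forecast of 2.00 Å for C5-N2 at the transition state came out 0.06 Å too short, which counts as a hit. On the place of the saddle point along the path, the blind forecast that the transition state would be late does not hold: this is a central transition state. On the height, the blind forecast of 37.0 kcal/mol for the barrier in electronic energy above the minimum at the reactant end of the path at ωB97M-V/def2-TZVP//B3LYP-D3(BJ)/def2-SVP in the gas phase came out 8.8 kcal/mol too low.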